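We put the step on the board: `CC[C:5](=O)[O:6]/[C:8](C)=[CH:1]\[C:9](C)=[N:3]\C>>CC[C:5](=O)[N:3](C)/[C:9](C)=[CH:1]\[C:8](C)=[O:6]`. In the structure on the left, O6 carries an acyl group through C5, and C5 bears an ethyl chain. O6 is also bonded to C8, which bears a methyl group and is double-bonded to C1, a carbon with one hydrogen. C1 is joined to C9, which bears a methyl group and is double-bonded to N3, and N3 carries a methyl group of its own. Reading across the arrow, N3-C5 forms and O6-C5 breaks. C9-C1 rises to a double bond and C8-O6 rises to a double bond, while N3-C9 drops to a single bond and C1-C8 drops to a single bond.

As drawn, from left to right, this step is a 1,5-shift of an acyl group from oxygen to nitrogen.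

The saddle point and the minima on both sides are optimised at B3LYP-D3(BJ)/def2-SVP, and every other level we discuss is a single point on those structures. How high is the barrier for this step? How far does it differ from level to level, and what reaction energy goes with each?

The level is B3LYP-D3(BJ)/def2-SVP in the gas phase and the energies are given in electronic energy, unless something else is named; a barrier is counted from the reactant at its lowest located minimum. The calculation has a barrier in electronic energy above the reactant at its lowest located minimum at B3LYP-D3(BJ)/def2-SVP in the gas phase that comes to 5.3 kcal/mol. For the two sides of the arrow we write a reaction energy of -10.6 kcal/mol in electronic energy between the separate, relaxed molecules of the two sides at B3LYP-D3(BJ)/def2-SVP in the gas phase.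

What do we find with B3LYP-D3(BJ)/6-31G(d)? The climb comes to a barrier in electronic energy above the reactant at its lowest located minimum at B3LYP-D3(BJ)/6-31G(d)//B3LYP-D3(BJ)/def2-SVP in the gas phase that comes to 5.8 kcal/mol. Between the two sides we have a reaction energy of -9.5 kcal/mol in electronic energy between the separate, relaxed molecules of the two sides at B3LYP-D3(BJ)/6-31G(d)//B3LYP-D3(BJ)/def2-SVP in the gas phase. Set against B3LYP-D3(BJ)/def2-SVP, B3LYP-D3(BJ)/6-31G(d)//B3LYP-D3(BJ)/def2-SVP moves the barrier, counted from the reactant at its lowest located minimum, by 0.6 kcal/mol, which counts as about the same, both in electronic energy in the gas phase.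

We stay with that basis set and turn to B3LYP/6-31G(d). Here the computed climb is a barrier in electronic energy above the reactant at its lowest located minimum at B3LYP/6-31G(d)//B3LYP-D3(BJ)/def2-SVP in the gas phase that comes to 7.3 kcal/mol. The two sides stand at a reaction energy of -9.1 kcal/mol in electronic energy between the separate, relaxed molecules of the two sides at B3LYP/6-31G(d)//B3LYP-D3(BJ)/def2-SVP in the gas phase. Set against B3LYP-D3(BJ)/def2-SVP, B3LYP/6-31G(d)//B3LYP-D3(BJ)/def2-SVP raises the barrier, counted from the reactant at its lowest located minimum, by 2.0 kcal/mol, both in electronic energy in the gas phase.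

Then the basis set changes, and B3LYP-D3(BJ)/def2-TZVP goes on the board. We now write a barrier in electronic energy above the reactant at its lowest located minimum at B3LYP-D3(BJ)/def2-TZVP//B3LYP-D3(BJ)/def2-SVP in the gas phase that comes to 6.5 kcal/mol. The two sides come to a reaction energy of -9.9 kcal/mol in electronic energy between the separate, relaxed molecules of the two sides at B3LYP-D3(BJ)/def2-TZVP//B3LYP-D3(BJ)/def2-SVP in the gas phase. Set against B3LYP-D3(BJ)/def2-SVP, B3LYP-D3(BJ)/def2-TZVP//B3LYP-D3(BJ)/def2-SVP raises the barrier, counted from the reactant at its lowest located minimum, by 1.2 kcal/mol, both in electronic energy in the gas phase.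

With that basis set we take the next name on our list. The calculation arrives at a barrier in electronic energy above the reactant at its lowest located minimum at PBE0-D3(BJ)/def2-TZVP//B3LYP-D3(BJ)/def2-SVP in the gas phase that comes to 4.6 kcal/mol. For the two sides it has a reaction energy of -10.2 kcal/mol in electronic energy between the separate, relaxed molecules of the two sides at PBE0-D3(BJ)/def2-TZVP//B3LYP-D3(BJ)/def2-SVP in the gas phase. Set against B3LYP-D3(BJ)/def2-SVP, PBE0-D3(BJ)/def2-TZVP//B3LYP-D3(BJ)/def2-SVP moves the barrier, counted from the reactant at its lowest located minimum, by 0.7 kcal/mol, which counts as about the same, both in electronic energy in the gas phase.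

One name remains on our list. Its climb stands at a barrier in electronic energy above the reactant at its lowest located minimum at ωB97X-D/def2-TZVP//B3LYP-D3(BJ)/def2-SVP in the gas phase that comes to 7.3 kcal/mol. Across the arrow we write a reaction energy of -10.6 kcal/mol in electronic energy between the separate, relaxed molecules of the two sides at ωB97X-D/def2-TZVP//B3LYP-D3(BJ)/def2-SVP in the gas phase. Set against B3LYP-D3(BJ)/def2-SVP, ωB97X-D/def2-TZVP//B3LYP-D3(BJ)/def2-SVP raises the barrier, counted from the reactant at its lowest located minimum, by 2.0 kcal/mol, both in electronic energy in the gas phase.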